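Which bonds does the step `COC[N:3]=[N+:2]=[N-:6].C1[CH:7]=[CH:8]1>>COC[N:3]1[N:2]=[N:6][C@@H:8]2C[C@H:7]12` form and change, and what does the calculation give for its two sides?

The step drawn here, read from left to right, is a 1,3-dipolar cycloaddition of an azide to an alkene.

On the azide side, N3 carries a methoxymethyl group through its methylene carbon. N2 is the central nitrogen with the formal positive charge, and N6 is the terminal nitrogen with the formal negative charge. The other reactant is cyclopropene, a three-membered carbon ring whose double bond is C7-C8. Each of C7 and C8 bears one hydrogen, and no other group sits on either carbon. The product `COC[N:3]1[N:2]=[N:6][C@@H:8]2C[C@@H:7]21` is one bicyclic molecule: a five-membered ring of three nitrogens and two carbons, fused to a three-membered carbon ring along C7-C8. Two bonds are new on the product side: N3-C7 forms and N6-C8 forms. C7-C8 drops to a single bond, and N3-N2 drops to a single bond. The drawing shows no sigma bond gone. The formal charges on N2 and N6 are absent from the product, and C7 and C8 are drawn there as stereocentres.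

Geometries, harmonic frequencies and energies are all computed at B3LYP-D3(BJ)/def2-SVP in the gas phase; throughout this class two molecules become one; the two reaction energies told here are taken between the separate, relaxed molecules of the two sides, as the product side's energy less the reactant side's; 298.15 K, every species an ideal gas at 1 atm. This step's reaction energy is -55.8 kcal/mol in electronic energy and -38.0 kcal/mol in free energy: a correction of +17.8 kcal/mol. Two molecules end as one, so free motion has turned into vibration: the entropy term alone comes to +14.3 kcal/mol; the rest of the correction, +3.5 kcal/mol, is zero-point energy and thermal enthalpy. Over all 22,021 computed steps in which two molecules become one, whatever their class, none larger than 28 non-hydrogen atoms, the middle one of the corrections is +18.1 kcal/mol; four in five stay between +16.1 kcal/mol and +19.7 kcal/mol; for a step whose class is not counted, that gives: electronic reaction energy plus 18.1 kcal/mol, margin 2.0 kcal/mol. That margin comes from the classes counted, most of them cycloadditions, and does not hold for every class: many steps that join two molecules add only about 15 kcal/mol. For the 636 steps counted in this class alone the correction has a median of +17.5 kcal/mol and spans +16.6 kcal/mol to +18.5 kcal/mol in four cases of five; this step's own correction lies inside that range. On a further step of the class the estimate of the reaction energy in free energy is its electronic reaction energy plus 17.5 kcal/mol, give or take 1.0 kcal/mol, that range's farthest reach from its median; neither margin says how accurate a reaction energy is at this level: each measures the spread of the correction. For this step the count of molecules alone leads to -37.7 kcal/mol, the calculation to -38.0 kcal/mol: a gap of 0.3 kcal/mol, inside the count's margin of 2.0 kcal/mol. With the class known, -55.8 kcal/mol plus 17.5 kcal/mol comes to -38.3 kcal/mol, which leaves 0.3 kcal/mol to the computed -38.0 kcal/mol, inside the class's margin of 1.0 kcal/mol; the two estimates are equally close.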